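`C[S@@:5](=[N:2]S(=O)(=O)C(F)F)[C:7](C)(C)[CH3:8]`

Three groups sit on S5 of the sulfilimine `C[S@@:5](=[N:2]S(=O)(=O)C(F)F)[C:7](C)(C)[CH3:8]`: a methyl group, a tert-butyl group bound through its quaternary carbon C7, and N2, drawn with a double bond to S5 and carrying a difluoromethylsulfonyl group. The reaction as drawn is `C[S@@:5](=[N:2]S(=O)(=O)C(F)F)[C:7](C)(C)[CH3:8]>>C[S:5][NH:2]S(=O)(=O)C(F)F.C[C:7](C)=[CH2:8]`. As drawn, from left to right, this step is a syn elimination of a sulfilimine over five centres, the nitrogen taking the beta hydrogen, giving an alkene and a sulfenamide. The beta hydrogen is H8, which stands on C8, one of the three methyl carbons of the tert-butyl group. C8 is bonded to C7 and C7 is bonded to S5, while N2 stands on S5 at the other end of this chain of reacting atoms. The C8-H8 bond breaks, and H8 forms a new bond to N2. The C7-S5 bond breaks, which parts the four-carbon skeleton from sulfur. C8-C7 rises to a double bond. In the sulfenamide `C[S:5][NH:2]S(=O)(=O)C(F)F`, N2 now bears a hydrogen, the sulfonyl group and a single bond to sulfur, and S5, drawn as a stereocentre in the reactant, bears two groups, the methyl group and N2. In the alkene `[CH2:8]=[C:7](C)C`, C8 is a methylene end and C7 bears two methyl groups. Harmonic frequencies, geometries and energies all come from B3LYP-D3(BJ)/def2-SVP; an ideal gas, 1 atm, 298.15 K; both barriers are heights above the reactant at its lowest located minimum; throughout this class one molecule passes through the saddle point. A free energy of activation holds more than the electronic barrier: the changes in zero-point energy and thermal enthalpy, and the entropy change times minus the temperature. This step has an electronic barrier of 19.9 kcal/mol; in free energy it stands at 16.2 kcal/mol: a correction of -3.7 kcal/mol. A median correction of -3.6 kcal/mol comes from 95 counted steps of the class; the range -4.2 kcal/mol to -3.1 kcal/mol covers four of five; the step told here lies inside that range. The rule to carry over: electronic barrier less 3.6 kcal/mol gives the barrier in free energy, within 0.6 kcal/mol for at least four in five counted steps. Checked on this step itself: 16.3 kcal/mol from the rule, 16.2 kcal/mol from the calculation, a distance of 0.1 kcal/mol, inside the margin. With the geometries unchanged, a better level, ωB97M-V/def2-TZVP, gives this step an electronic barrier of 32.9 kcal/mol.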